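`COc1cccc([C:6]2=[C:5](C)[CH2:7][S@@:8](=O)[O:3][CH2:1]2)c1>>COc1cccc([C:6]([C:5](C)=[CH2:7])=[CH2:1])c1.O=[S:8]=[O:3]`

`C[C:5]1=[C:6](c2cccc([N+](=O)[O-])c2)[CH2:1][O:3][S@@:8](=O)[CH2:7]1>>C[C:5]([C:6](c1cccc([N+](=O)[O-])c1)=[CH2:1])=[CH2:7].O=[S:8]=[O:3]`

The two reactions shown share their class: either one, taken from left to right as drawn, is a retro-hetero-Diels-Alder loss of sulfur dioxide from a sultine to a diene.

The single change between the two structures is the aryl group on C6: the 3-methoxyphenyl member carries a 3-methoxyphenyl group there, the 3-nitrophenyl member a 3-nitrophenyl group. The two aryl groups differ at one ring position, meta to the ring carbon bonded to C6, where a methoxy group stands in the one and a nitro group in the other. On the left-hand side of each reaction stands one molecule, a six-membered sultine ring built from C1, O3, S8, C7, C5 and C6. S8 also carries a doubly bonded oxygen outside the ring, C5 carries a methyl group, and C5-C6 is the ring's carbon-carbon double bond. On the right-hand side stand two molecules, the open-chain diene and sulfur dioxide. In both members C7-S8 breaks and C1-O3 breaks, and the ring is gone. C7-C5 rises to a double bond. C6-C1 rises to a double bond. O3-S8 rises to a double bond. C5-C6 drops to a single bond. C6 is thus one of the atoms whose bonds change, and the aryl group is bonded directly to it on both sides, in the sultine and in the diene. The ring carbon that bears the methoxy or nitro group stands three bonds from C6.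

Structures are not part of the comparison: reactants and products are those of B3LYP-D3(BJ)/def2-SVP, and so are the harmonic frequencies; one definition serves both members: right-hand side less left-hand side, taken between the separate, relaxed molecules of the two sides; two reaction energies within 1.0 kcal/mol of each other are too close to call; otherwise the more negative one is named as the lower; the level B3LYP-D3(BJ)/def2-SVP and the gas phase are common to the four reaction energies; the conditions behind a free energy are an ideal gas at 1 atm for each molecule, and 298.15 K; one molecule ends as two in both reactions: translation and rotation are gained at the cost of vibration, a gain of entropy that the free energy counts and the electronic energy does not.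

The 3-methoxyphenyl member's reaction energy in electronic energy amounts to 17.3 kcal/mol, the 3-nitrophenyl member's to 16.5 kcal/mol; with a difference of 0.8 kcal/mol no lower member is named.

In free energy the reaction energy of the 3-methoxyphenyl member is 2.3 kcal/mol and that of the 3-nitrophenyl member 0.8 kcal/mol: the 3-nitrophenyl member is lower in reaction energy by 1.5 kcal/mol.

The 3-nitrophenyl member's reaction energy less the 3-methoxyphenyl member's equals the energy of an exchange on paper, in which the 3-nitrophenyl member's reaction runs forwards and the 3-methoxyphenyl member's backwards.

On going from electronic energy to free energy the reaction energy of the 3-methoxyphenyl member shifts by -15.0 kcal/mol, the one of the 3-nitrophenyl member by -15.7 kcal/mol; that takes the difference from -0.8 kcal/mol to -1.5 kcal/mol: a change of 0.7 kcal/mol.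

In this class, where 240 pairs of 221 reactions are counted, signs aside, the median is 16.3 kcal/mol for a reaction energy's shift and 0.4 kcal/mol for a difference's change, and 0.7 kcal/mol bounds the change in eight pairs out of ten; ranking is possible in electronic energy for 132 pairs: in free energy the ranking comes out the same in 121, opposite in none, too close to call in 11; this pair is one of the pairs counted for the class.

On a further pair from this class, no correction is applied: the difference in electronic energy is taken over in free energy, and eight times out of ten that misses by 0.7 kcal/mol or less; in 121 of the 132 ranked pairs the lower member stays the same; single reaction energies are shifted at least twice as much, 16.3 kcal/mol against 0.4 kcal/mol in the median; the accuracy of the harmonic treatment is not what these counts test.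

The rule, applied to this pair, misses by 0.7 kcal/mol, within the 0.7 kcal/mol allowed; in electronic energy no lower member can be named, while in free energy the 3-nitrophenyl member lies lower.

How often such an estimate holds was counted on some computed cases of the class; for further cases it may hold less often.

Oxidised sulfur needs a larger basis than def2-SVP. With the geometries unchanged, a better level, ωB97M-V/def2-TZVP, gives electronic reaction energies of +10.8 kcal/mol for the 3-methoxyphenyl member and +10.0 kcal/mol for the 3-nitrophenyl member. In free energy that makes -4.2 kcal/mol for the 3-methoxyphenyl member and -5.7 kcal/mol for the 3-nitrophenyl member, which is downhill, not uphill.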